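`Clc1ccc(/[CH:2]=[S+:9]/[O-:3])cc1.c1coc([C:1]#[CH:6])c1`

Five atoms make up the ring in which the bonds change at the saddle point, C2, S9, O3, C1 and C6, and the reaction as drawn is `Clc1ccc(/[CH:2]=[S+:9]/[O-:3])cc1.c1coc([C:1]#[CH:6])c1>>Clc1ccc([C@@H:2]2[S:9][O:3][C:1](c3ccco3)=[CH:6]2)cc1`. As drawn, from left to right, this step is a 1,3-dipolar cycloaddition of a sulfine (a thiocarbonyl oxide) to an alkyne. The sulfine, `Clc1ccc(/[CH:2]=[S+:9]/[O-:3])cc1`, has its carbon end at C2, which bears one hydrogen and a benzene ring with chlorine in the para position, and which is double-bonded to S9. S9 carries the formal positive charge and is joined by a single bond to O3, which carries the formal negative charge. The alkyne, `c1coc([C:1]#[CH:6])c1`, is terminal: C6 bears one hydrogen, and C1 bears a furan ring, attached through the ring carbon next to the furan oxygen. C1 and C6 are linked by the triple bond. In the sulfine, the two ends of the chain C2, S9, O3 are the atoms that meet the alkyne. Two bonds form: C2-C6 joins the carbon end of the sulfine to the terminal alkyne carbon, and O3-C1 joins the sulfine oxygen to the alkyne carbon that bears the furan ring. In the same step, C2-S9 drops to a single bond, and the triple bond C6-C1 becomes a double bond. The product, `Clc1ccc([C@@H:2]2[S:9][O:3][C:1](c3ccco3)=[CH:6]2)cc1`, has no formal charges and holds a new five-membered ring of three carbons, one sulfur and one oxygen, with sulfur and oxygen adjacent. In it, C2 is a stereocentre bearing hydrogen and the chlorinated benzene ring, C1 bears the furan ring, and C6 bears its hydrogen. B3LYP-D3(BJ)/def2-SVP, gas phase, for energies, geometries and harmonic frequencies alike; in this class two molecules meet at the saddle point, and both barriers count from the separated molecules. Vibrations keep half a quantum each even at absolute zero: the zero-point energy; its change on the way to the saddle point goes into the barrier. The barrier goes from 9.5 kcal/mol in electronic energy to 10.1 kcal/mol with zero-point energy: by +0.6 kcal/mol. Over 615 counted reactions of the class: a median of +1.0 kcal/mol, +0.7 kcal/mol to +1.3 kcal/mol for four in five. For a further reaction of the class: its electronic barrier plus 1.0 kcal/mol, margin 0.3 kcal/mol: enough in at least four of five counted reactions. 9.5 kcal/mol plus 1.0 kcal/mol makes 10.5 kcal/mol; computed: 10.1 kcal/mol; the gap, 0.4 kcal/mol, lies outside the margin. B3LYP-D3(BJ)/def2-SVP puts this step's electronic barrier too low: on the same geometries ωB97M-V/def2-TZVP gives 19.3 kcal/mol.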